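Two molecules go in and one comes out: `FC[C:3](CF)=[O+:2][O-:5].[OH2:6]>>FC[C:3](CF)([O:2][OH:5])[OH:6]`. The forecaster thought of O5 as the end that would carry negative charge and of C3 as the atom that would take a nucleophile with O2 formally positive beside it.

As drawn, from left to right, this step is a gas-phase addition of the O-H bond of a single water or alcohol molecule across a carbonyl oxide.

Partner A is `[O-:5][O+:2]=[C:3](CF)CF`, which bears O2, C3 and O5, and partner B is `[OH2:6]`, which bears O6 and H6.

As drawn, C3 bears two fluoromethyl groups and is double-bonded to O2, and O2 carries O5. In the product C3 has four single bonds: to the two fluoromethyl carbons, to O2 and to O6. O5 ends in H6 there. So C3-O6 and O5-H6 form, O6-H6 breaks, and C3-O2 drops to a single bond.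

The forecaster pictured O6 attacking C3 and H6 passing from O6 to O5. The forecaster reasoned that the fluoromethyl groups would draw electron density away and make C3 a better target. It reasoned that they would also make O5 less basic. It thought that the same two groups would get in the way of the incoming oxygen. The forecaster judged that these effects would fix the height of the barrier above the complex of the two partners.

At the transition state the forecaster expected C3-O6 to be still long, because the carbon would pyramidalize only in part with the proton in flight. The forecaster expected O5-H6 to be intermediate. The forecaster concluded that the transition state would be central, since the bond to carbon should be part made and the proton should be about midway.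

Now to the calculation. Unless something else is named, an energy here is an electronic energy at PBE0-D3(BJ)/def2-TZVP on geometries from B3LYP-D3(BJ)/def2-SVP in the gas phase, and a barrier is counted from the complex of the two partners. How high is the climb? The calculation gives a barrier of 9.0 kcal/mol in electronic energy above the complex of the two partners at PBE0-D3(BJ)/def2-TZVP//B3LYP-D3(BJ)/def2-SVP in the gas phase. The blind forecast of 10.0 kcal/mol for the barrier in electronic energy above the complex of the two partners at PBE0-D3(BJ)/def2-TZVP//B3LYP-D3(BJ)/def2-SVP in the gas phase came out 1.0 kcal/mol too high, which counts as a hit. The step as a whole comes with a -36.0 kcal/mol reaction energy in electronic energy between the minima at the two ends of the path at PBE0-D3(BJ)/def2-TZVP//B3LYP-D3(BJ)/def2-SVP in the gas phase.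

The saddle point on this path has a single imaginary frequency of 386i cm-1, and the path runs in one stage. How is that mode shared out among the bonds? O5-H6 makes up 60% of the stretching of the three forming and breaking bonds in the imaginary mode, and C3-O6 makes up 29% of the stretching of the three forming and breaking bonds in the imaginary mode. O6-H6 makes up 11% of the stretching of the three forming and breaking bonds in the imaginary mode.

What does it cost to bring the two molecules into shape? Partner A needs 17.4 kcal/mol of electronic energy to distort partner A into its transition-state shape at B3LYP-D3(BJ)/def2-SVP in the gas phase. Partner B needs 4.6 kcal/mol of electronic energy to distort partner B into its transition-state shape at B3LYP-D3(BJ)/def2-SVP in the gas phase. Against these two costs stands an electronic interaction energy of -29.8 kcal/mol between the two distorted partners at the transition state at B3LYP-D3(BJ)/def2-SVP in the gas phase. The frontier orbitals of the partners offer two pairings, and the gap from the HOMO of partner A to the LUMO of partner B at B3LYP-D3(BJ)/def2-SVP, 7.9 eV, is larger than the gap from the HOMO of partner B to the LUMO of partner A at B3LYP-D3(BJ)/def2-SVP, 5.6 eV.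

How long are the changing bonds at the saddle point? The optimised structure has a C3-O6 distance of 1.99 Å at the transition state. The forecast of 2.00 Å for C3-O6 came out 0.01 Å too long, which counts as a hit. At the place where the proton lands, the same structure has an O5-H6 distance of 1.51 Å. The forecast of 1.25 Å for O5-H6 came out 0.26 Å too short. On the side that H6 leaves there is an O6-H6 distance of 1.06 Å, which compares with an O6-H6 distance of 0.99 Å at the reactant end of the path. The product end of the path brings a C3-O6 distance of 1.39 Å at the product end of the path and an O5-H6 distance of 0.98 Å.

Charges are IAO charges and bond orders are Wiberg bond orders in the IAO basis, at B3LYP-D3(BJ)/def2-SVP. On charge, partner B has given up 0.09 e of charge at the transition state, and partner A has taken up 0.09 e of charge at the transition state. Now the bonds themselves. The saddle point has a C3-O6 bond order of 0.34 at the transition state, an O5-H6 bond order of 0.25 and an O6-H6 bond order of 0.63. Alongside them stands a C3-O2 bond order of 1.36.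

How far has each bond come? C3-O6 has covered 34% of the way to its product bond order. O5-H6 has covered 20% of the way to its product bond order, and O6-H6 has covered 20% of the way to its product bond order. At the transition state, O5-H6 and O6-H6 are about equally far along, and along the path O5-H6 and O6-H6 change together. On average the three forming and breaking bonds stand at 25% of their change in bond order at the transition state. The blind forecast that the transition state would be central does not hold: this is an early transition state.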